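On sight of `CC(C)(C)c1cc[n:1]cc1.C#C[CH2:9][Br:3]>>C#C[CH2:9][n+:1]1ccc(C(C)(C)C)cc1.[Br-:3]`, the forecaster reasoned that the ring nitrogen N1 would attack the propargylic carbon C9 and push out bromide. The step drawn here, read from left to right, is a Menshutkin-type alkylation of an azine at nitrogen by an alkyl halide. Partner A is `CC(C)(C)c1cc[n:1]cc1`, which bears N1, and partner B is `C#C[CH2:9][Br:3]`, which bears Br3 and C9. The ring of partner A has six members, and its tert-butyl group stands opposite N1 across that ring. In partner B, C9 is a methylene carbon bonded to Br3 and to the alkyne. Two bonds change: N1-C9 forms and C9-Br3 breaks.

The forecaster judged the tert-butyl group a weak donor that should slightly raise the nucleophilicity of N1. The forecaster expected easy access to C9 as a primary carbon. The adjacent triple bond should stabilise the transition state through overlap of its pi system with the forming and breaking bonds, which should lower the barrier further. Bromide was thought to be a good leaving group, and the polar medium was expected to stabilise the separating charges. The forecaster concluded that these effects would compress the barrier, even with an entropy cost for bringing the two molecules together. For the geometry, the forecaster reasoned that N1-C9 would remain stretched beyond its product length. C9-Br3 should likewise be lengthened well past its resting value. The forecaster argued that neutral reactants had to build charge on the way to the ions, which would shift the transition state toward the product side. The good leaving group and the activated carbon should pull it back toward the middle. The forecaster concluded that the two lengths would be roughly balanced and the transition state central.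

In the calculation, the path has a single stage. The new bond ends with N1-C9 measuring 1.49 Å at the product end of the path, and the optimised structure on the way there has N1-C9 measuring 2.25 Å at the transition state. The forecast of 2.15 Å for N1-C9 came out 0.10 Å too short, which counts as a hit. The bond to bromine starts with C9-Br3 measuring 2.00 Å at the reactant end of the path, and the same optimised structure has C9-Br3 measuring 2.48 Å at the transition state. On the breaking bond, the forecast of 2.45 Å for C9-Br3 came out 0.03 Å too short, which counts as a hit.

Lengths give one view of that structure, and bond orders give another. Charges are IAO charges and bond orders are Wiberg bond orders in the IAO basis, at B3LYP-D3(BJ)/ma-def2-SVP (with p functions on hydrogen). The structure carries an N1-C9 bond order of 0.27 at the transition state and a C9-Br3 bond order of 0.47. N1-C9 has covered 28% of the way to its product bond order, and C9-Br3 has covered 50% of the way to its product bond order. On average the two forming and breaking bonds stand at 39% of their change in bond order, and the structure has a synchronicity of 0.72 at the transition state. As for its position on the path, the blind forecast that the transition state would be central does not hold: this is an early transition state.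

Next comes the charge. Partner A has given up 0.25 e of charge at the transition state, and partner B has taken up 0.25 e of charge at the transition state. Atom by atom, the nitrogen carries -0.33 e on N1 at the reactant end of the path and then -0.20 e on N1 at the transition state. The central carbon carries -0.26 e on C9 at the reactant end of the path and then -0.13 e on C9 at the transition state. The bromine carries -0.12 e on Br3 at the reactant end of the path and then -0.57 e on Br3 at the transition state.

The frontier orbitals of the separate partners pair up in two ways. Partner A has the HOMO of partner A at -7.4 eV at B3LYP-D3(BJ)/ma-def2-SVP (with p functions on hydrogen) and the LUMO of partner A at -1.0 eV at B3LYP-D3(BJ)/ma-def2-SVP (with p functions on hydrogen). Partner B has the HOMO of partner B at -7.8 eV at B3LYP-D3(BJ)/ma-def2-SVP (with p functions on hydrogen) and the LUMO of partner B at -1.5 eV at B3LYP-D3(BJ)/ma-def2-SVP (with p functions on hydrogen). The gap from the HOMO of partner B to the LUMO of partner A at B3LYP-D3(BJ)/ma-def2-SVP (with p functions on hydrogen), 6.8 eV, is larger than the gap from the HOMO of partner A to the LUMO of partner B at B3LYP-D3(BJ)/ma-def2-SVP (with p functions on hydrogen), 5.8 eV.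

Energies enter at this point. Unless something else is named, an energy here is a free energy (low modes after Grimme, 1 M) at ωB97M-V/def2-TZVP on geometries from B3LYP-D3(BJ)/ma-def2-SVP (with p functions on hydrogen) in a conductor-like polarizable continuum model of acetonitrile, and a barrier is counted from the separated molecules; the geometries were optimised in that medium too. The electronic cost of the transition state divides between the two partners and their contact: the 0.3 kcal/mol of electronic energy to distort partner A, the 15.9 kcal/mol of electronic energy to distort partner B and the electronic interaction energy of -8.7 kcal/mol between them add up to the barrier of 7.5 kcal/mol in electronic energy above the separated molecules at B3LYP-D3(BJ)/ma-def2-SVP (with p functions on hydrogen) in a conductor-like polarizable continuum model of acetonitrile. Between the two sides of the reaction, the calculation has a reaction energy in free energy (low modes after Grimme, 1 M) between the separate, relaxed molecules of the two sides at ωB97M-V/def2-TZVP//B3LYP-D3(BJ)/ma-def2-SVP (with p functions on hydrogen) in a conductor-like polarizable continuum model of acetonitrile that comes to -9.8 kcal/mol. The climb to the transition state is a barrier in free energy (low modes after Grimme, 1 M) above the separated molecules at ωB97M-V/def2-TZVP//B3LYP-D3(BJ)/ma-def2-SVP (with p functions on hydrogen) in a conductor-like polarizable continuum model of acetonitrile that comes to 25.9 kcal/mol. The blind forecast of 19.0 kcal/mol for the barrier in free energy (low modes after Grimme, 1 M) above the separated molecules at ωB97M-V/def2-TZVP//B3LYP-D3(BJ)/ma-def2-SVP (with p functions on hydrogen) in a conductor-like polarizable continuum model of acetonitrile came out 6.9 kcal/mol too low.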